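The bond that has to break in `CC(C)(C)O[C:5]1=[CH:2][S:1][C@H:9]1C>>CC(C)(C)O/[C:5](=[CH:9]\C)[CH:2]=[S:1]` is S1-C9. S1-C2 rises to a double bond, C5-C9 rises to a double bond, and C2-C5 drops to a single bond. The reactant has a four-membered ring with one sulfur atom in it. The tert-butoxy group stands on C5 and a methyl group on C9, and both stay on those carbons in the open chain. The step drawn here, read from left to right, is a four-electron ring opening of a 2H-thiete.

Let us put our questions on the board. How high is the saddle point between the ring and the open chain? Once we have a figure, what exactly does it measure: which kind of energy is it, and from which zero do we count it? We fix a convention to begin with. The setting, unless another is named: electronic energy, ωB97M-V/def2-TZVP//B3LYP-D3(BJ)/def2-SVP, the gas phase, with a barrier measured from the reactant at its lowest located minimum. The ring opening faces a barrier that comes to 29.0 kcal/mol above the reactant at its lowest located minimum, in electronic energy at ωB97M-V/def2-TZVP//B3LYP-D3(BJ)/def2-SVP in the gas phase.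

Now we walk through the kinds of energy, one at a time. With the zero-point term included, we write down a barrier that comes to 27.6 kcal/mol above the reactant at its lowest located minimum, in electronic energy with zero-point energy at ωB97M-V/def2-TZVP//B3LYP-D3(BJ)/def2-SVP in the gas phase. The enthalpy of activation is the difference in enthalpy between the saddle point and the reactant, each taken with its zero-point and thermal energy. Our board then carries a barrier that comes to 27.6 kcal/mol above the reactant at its lowest located minimum, in enthalpy at ωB97M-V/def2-TZVP//B3LYP-D3(BJ)/def2-SVP in the gas phase. For the free energy, the calculation has a barrier that comes to 27.2 kcal/mol above the reactant at its lowest located minimum, in free energy (harmonic, 1 atm) at ωB97M-V/def2-TZVP//B3LYP-D3(BJ)/def2-SVP in the gas phase. We can ask the same question of the level that supplied the geometries. At B3LYP-D3(BJ)/def2-SVP in the gas phase, free energy (harmonic, 1 atm) in place of electronic energy lowers the barrier, counted from the reactant at its lowest located minimum, by 1.8 kcal/mol. Our next entry treats the low modes differently, and there we find a barrier that comes to 27.4 kcal/mol above the reactant at its lowest located minimum, in free energy (low modes after Grimme, 1 atm) at ωB97M-V/def2-TZVP//B3LYP-D3(BJ)/def2-SVP in the gas phase. Then we turn to the standard state. The harmonic treatment now comes to a barrier that comes to 27.2 kcal/mol above the reactant at its lowest located minimum, in free energy (harmonic, 1 M) at ωB97M-V/def2-TZVP//B3LYP-D3(BJ)/def2-SVP in the gas phase. The low-mode treatment stands at a barrier that comes to 27.4 kcal/mol above the reactant at its lowest located minimum, in free energy (low modes after Grimme, 1 M) at ωB97M-V/def2-TZVP//B3LYP-D3(BJ)/def2-SVP in the gas phase.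

From where do we count? Taken along the path itself, the ring opening shows a barrier that comes to 29.0 kcal/mol above the minimum at the reactant end of the path, in electronic energy at ωB97M-V/def2-TZVP//B3LYP-D3(BJ)/def2-SVP in the gas phase.

Where does the step lead? The step has a -0.1 kcal/mol reaction energy between the minima at the two ends of the path, in electronic energy at ωB97M-V/def2-TZVP//B3LYP-D3(BJ)/def2-SVP in the gas phase. We also note a -6.1 kcal/mol reaction energy between the minima at the two ends of the path, in electronic energy at B3LYP-D3(BJ)/def2-SVP in the gas phase.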